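A: Take `CCOC(=O)[C@@H:2]1[CH2:9][C:1](c2ccccc2)=[N:3]1>>CCOC(=O)/[CH:2]=[N:3]\[C:1](c1ccccc1)=[CH2:9]`. The bonds at stake are these: C9-C2 breaks, C9-C1 rises to a double bond, N3-C2 rises to a double bond, and C1-N3 drops to a single bond. Every one of these pairs is bonded in the reactant, so no atom finds a new partner.

B: Where do those atoms sit in the reactant?

A: In a four-membered ring, in the order C1, N3, C2, C9. C1 carries the phenyl group and its double bond to N3. C2 carries the ester group and one hydrogen, and C9 is the ring methylene between C2 and C1.

B: So one ring bond goes and the ring is gone?

A: Yes. C9-C2 is the one ring bond that breaks. What remains is an open chain that runs C2, N3, C1, C9, and nothing enters or leaves: the product is an isomer of the reactant.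

B: What does the chain look like at its two ends?

A: One end is C2, with its hydrogen and the ester group, doubly bonded to N3. The other end is C9, a terminal methylene doubly bonded to C1, and C1 keeps the phenyl group. N3 stands between the two double bonds, joined to C1 by a single bond.

B: And the stereocentre?

A: C2 is a stereocentre in the reactant and none in the product. As drawn, the product has the ester group and C1 on the same side of N3-C2.

B: What shape does the saddle point take?

A: In the transition state the ester carbonyl group is s-cis to the forming N3-C2 double bond.

B: What does it cost to break open the ring at C9-C2?

A: Each number in a solvent rests on single points at the gas-phase geometries, in electronic energy at B3LYP-D3(BJ)/def2-SVP, and is set against the gas phase; the barrier is counted from the minimum at the reactant end of the path; up to 0.5 kcal/mol counts as about the same. The calculation gives the ring opening at C9-C2 a barrier of 32.4 kcal/mol in the gas phase.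

B: The conductor-like model lowers the barrier by 0.3 kcal/mol in acetonitrile and lowers it by 0.1 kcal/mol in toluene: both count as about the same as in the gas phase.

A: SMD raises the barrier by 0.6 kcal/mol in acetonitrile and raises it by 0.7 kcal/mol in toluene.

B: For acetonitrile SMD leaves the barrier 0.9 kcal/mol above the conductor-like model's, the larger of the two gaps between the models.

A: The charges are IAO charges.

B: The labelled atoms are C1, the carbon with the phenyl group, N3, the ring nitrogen, C2, the carbon with the ester group, and C9, the methylene carbon; at them C9-C2 breaks, C9-C1 rises to a double bond, N3-C2 rises to a double bond and C1-N3 drops to a single bond.

A: The labelled atoms bear about as much charge, whatever its sign, at the transition state as at the reactant end of the path. Of every 100 steps computed alike whose labelled atoms bear about as much charge, signs aside, at the transition state, acetonitrile in the conductor-like model lowers the barrier in 46, leaves it about the same in 36 and raises it in 18: this step is one of the 36 with about the same barrier; in SMD acetonitrile raises this step's barrier.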